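`CC(=O)OC[CH2:6][C:2](=O)[N:5]=[N+:8]=[N-:9]>>CC(=O)OC[CH2:6][N:5]=[C:2]=O.[N:8]#[N:9]`

`O=[C:2]([N:5]=[N+:8]=[N-:9])[CH2:6]Br>>[N:9]#[N:8].O=[C:2]=[N:5][CH2:6]Br`

One class holds both reactions shown: taken from left to right as drawn, either one is a Curtius rearrangement.

One group separates the two starting materials: the acetoxymethyl member carries an acetoxymethyl group on C6, and the bromo member carries a bromine atom on C6. On the left-hand side of each reaction stands a single molecule. Its carbonyl carbon C2 is bonded to an oxygen, to C6 and to N5, and N5 opens a chain of three nitrogens, N5, N8 and N9. On the right-hand side stand two molecules. One is dinitrogen, made of N8 and N9 alone. The other is an isocyanate, in which C2 carries the oxygen and N5, and C6 is bonded to N5. In both members the right-hand side has one bond that the left-hand side lacks, C6-N5, and two bonds are gone, C6-C2 and N5-N8. Drawn single on the left-hand side, C2-N5 rises to a double bond. Drawn double on the left-hand side, N8-N9 rises to a triple bond. On each side the changed group stands directly on C6, one of the atoms whose bonds change.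

One definition serves both members: right-hand side less left-hand side, taken between the separate, relaxed molecules of the two sides; the four numbers rest on the structures optimised in the gas phase; the four reaction energies are electronic energies, computed at B3LYP-D3(BJ)/def2-SVP; which member has the lower, that is the more negative, reaction energy is said only for differences above 1.0 kcal/mol.

In the gas phase the reaction energy of the bromo member is -45.8 kcal/mol and that of the acetoxymethyl member -44.5 kcal/mol; the difference comes to 1.3 kcal/mol, and the lower value belongs to the bromo member.

Taken in a conductor-like polarizable continuum model of acetonitrile, the reaction energy is -44.7 kcal/mol in the bromo member's case and -43.9 kcal/mol in the acetoxymethyl member's; neither is named as the lower, since 0.8 kcal/mol is too close to call.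

The difference, the acetoxymethyl member's reaction energy less the bromo member's, is itself a reaction energy: that of a formal exchange, the acetoxymethyl member's reaction run forwards and the bromo member's run backwards.

On going from the gas phase to the conductor-like model of acetonitrile the reaction energy of the bromo member shifts by +1.1 kcal/mol, the one of the acetoxymethyl member by +0.6 kcal/mol; the difference was +1.3 kcal/mol and becomes +0.8 kcal/mol: a change of 0.5 kcal/mol.

In this class, where 297 pairs of 203 reactions are counted, 0.4 kcal/mol is the median size of a difference's change, 0.6 kcal/mol that of a reaction energy's shift; in eight pairs out of ten the change is 0.9 kcal/mol or less; for the 148 pairs that can be ranked in the gas phase, the ranking in the conductor-like model of acetonitrile is the same in 124, reversed in none and too close to call in 24; this pair was itself counted.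

For a pair of the class that was not counted, the difference in the gas phase is kept as the estimate in the conductor-like model of acetonitrile, with 0.9 kcal/mol either way covering eight cases out of ten; the lower member stays the lower in 124 of 148 pairs that can be ranked; one reaction energy alone shifts by 0.6 kcal/mol in the median, more than the 0.4 kcal/mol of a difference but short of double; the accuracy of the continuum model is not what these counts test.

The rule, applied to this pair, misses by 0.5 kcal/mol, within the 0.9 kcal/mol allowed; in the gas phase the lower reaction energy belongs to the bromo member; in the conductor-like model of acetonitrile the call is too close.

How often such an estimate holds was counted on some computed cases of the class; for further cases it may hold less often.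

B3LYP-D3(BJ)/def2-SVP puts the gas-phase reaction energies too high: on the same geometries ωB97M-V/def2-TZVP gives -53.9 kcal/mol for the bromo member and -53.3 kcal/mol for the acetoxymethyl member.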